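`C=N/[CH:6]=[C:8](/[C:3](=C)O)[NH2:4]`

C3-C6 has to be made and C3-C8 has to be broken in `C=N/[CH:6]=[C:8](/[C:3](=C)O)[NH2:4]>>C=N[CH:6]([C:3](=C)O)[C-:8]=[NH2+:4]`.

The steps classed with this one are steps that start from one molecule, taken from a public data set and computed anew; they share one pattern of bonds with it: a carbon-carbon bond forms, a carbon-carbon bond breaks, a carbon-nitrogen single bond becomes a double bond and a carbon-carbon double bond becomes a single bond. The sorting looks at the changing bonds and at which of them share an atom, at nothing beyond in the molecule; the members hold up to 10 non-hydrogen atoms.

The reactant is one open-chain molecule of eight non-hydrogen atoms, and a double bond joins C6 and C8. C6 carries one hydrogen and an imine nitrogen, which is itself doubly bonded to a terminal methylene carbon. C8 carries C3 and an amino group, with N4 as its nitrogen. C3 carries a hydroxyl group and a double bond to a second terminal methylene carbon. Across the step, C3 with its hydroxyl group and methylene end changes its point of attachment from C8 to the neighbouring C6. C8-C6 drops to a single bond, and C8-N4 rises to a double bond. At the saddle point, three of the four labelled atoms, C3, C6 and C8, form a ring, and N4 lies outside it. In the product, C6 is a saturated carbon bearing hydrogen, the imine nitrogen, C3 and C8. C8 is joined to C6 and N4 alone and bears a formal negative charge, while N4 bears two hydrogens and a formal positive charge.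

B3LYP-D3(BJ)/def2-SVP, gas phase, for energies, geometries and harmonic frequencies alike; in this class one molecule passes through the saddle point, and both barriers count from the minimum at the reactant end of the path. Vibrations keep half a quantum each even at absolute zero: the zero-point energy; its change on the way to the saddle point goes into the barrier. The electronic barrier of this step, 79.0 kcal/mol, becomes 76.5 kcal/mol with zero-point energy: the correction amounts to -2.5 kcal/mol. Four in five of 110 counted steps of the class show a correction from -2.6 kcal/mol to -1.6 kcal/mol, median -2.0 kcal/mol; this step's correction lies inside that range. To estimate a further step of this class, take 2.0 kcal/mol off its electronic barrier and expect to be within 0.6 kcal/mol, as for at least four in five counted steps. On this step the rule predicts 77.0 kcal/mol, the calculation finds 76.5 kcal/mol, 0.5 kcal/mol away, inside the margin.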